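Before any number, what do the drawn structures say? The reactant `C=C1C(C)(N)[NH:8][CH:1]=[CH:6]1` is a five-membered ring. N8 carries one hydrogen and is bonded to C1 on one side and, on the other, to a ring carbon that bears a methyl group and an amino group. C1 is double-bonded to C6, and C6 is attached to the ring carbon that holds the exocyclic methylene group. N8 and C6 are both neighbours of C1, yet they are unconnected to each other in the reactant.

What has to change to reach `C=C1[C@](C)(N)[N@@H+:8]2[C@H:6]1[CH-:1]2`? The bond N8-C6 forms, and C1-C6 drops to a single bond. N8, C1 and C6 are then joined pairwise, so the product is bicyclic. As drawn, N8 keeps its hydrogen and has a positive formal charge, while C1 keeps its hydrogen and has a negative formal charge. The neutral reactant has turned into a species with separated formal charges. At the saddle point the reacting atoms N8, C1 and C6 form a ring of three atoms.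

How high is the climb, and how does the product end compare with the reactant end? A convention is needed before a number means anything: energies are given in electronic energy at B3LYP-D3(BJ)/def2-SVP in the gas phase, unless something else is named, and a barrier is counted from the minimum at the reactant end of the path. That is also the level at which the saddle point and the minima on both sides were optimised; every other level is a single point on those geometries. The calculation gives a barrier in electronic energy above the minimum at the reactant end of the path at B3LYP-D3(BJ)/def2-SVP in the gas phase that comes to 100.3 kcal/mol. For the step as a whole it gives a reaction energy of 92.8 kcal/mol in electronic energy between the minima at the two ends of the path at B3LYP-D3(BJ)/def2-SVP in the gas phase.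

How much of that barrier hangs on the dispersion term? With the term left out, the calculation gives a barrier in electronic energy above the minimum at the reactant end of the path at B3LYP/def2-SVP//B3LYP-D3(BJ)/def2-SVP in the gas phase that comes to 99.9 kcal/mol. Stated as a shift, at B3LYP-D3(BJ)/def2-SVP, in electronic energy, the D3(BJ) dispersion term moves the barrier, counted from the minimum at the reactant end of the path, by 0.3 kcal/mol, which counts as about the same. The step as a whole then has a reaction energy of 92.3 kcal/mol in electronic energy between the minima at the two ends of the path at B3LYP/def2-SVP//B3LYP-D3(BJ)/def2-SVP in the gas phase.

What does the next level make of the same saddle point? The calculation gives a barrier in electronic energy above the minimum at the reactant end of the path at M06-2X/def2-TZVP//B3LYP-D3(BJ)/def2-SVP in the gas phase that comes to 96.4 kcal/mol. Against the geometry's own level, in electronic energy in the gas phase, the change from B3LYP-D3(BJ)/def2-SVP to M06-2X/def2-TZVP//B3LYP-D3(BJ)/def2-SVP lowers the barrier, counted from the minimum at the reactant end of the path, by 3.9 kcal/mol. The two ends of the path are then separated by a reaction energy of 86.7 kcal/mol in electronic energy between the minima at the two ends of the path at M06-2X/def2-TZVP//B3LYP-D3(BJ)/def2-SVP in the gas phase.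

And the remaining level? Here the calculation gives a barrier in electronic energy above the minimum at the reactant end of the path at ωB97M-V/def2-TZVP//B3LYP-D3(BJ)/def2-SVP in the gas phase that comes to 94.9 kcal/mol, and for the step as a whole a reaction energy of 86.6 kcal/mol in electronic energy between the minima at the two ends of the path at ωB97M-V/def2-TZVP//B3LYP-D3(BJ)/def2-SVP in the gas phase. Against the geometry's own level, in electronic energy in the gas phase, the change from B3LYP-D3(BJ)/def2-SVP to ωB97M-V/def2-TZVP//B3LYP-D3(BJ)/def2-SVP lowers the barrier, counted from the minimum at the reactant end of the path, by 5.4 kcal/mol.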